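How high is the barrier of the step `C[C:8](=O)[O:5]/[CH:3]=[C:4](/[N+](=O)[O-])[C:9](C)=[O:2]>>C[C:8](=O)[O:2]/[C:9](C)=[C:4](/[N+](=O)[O-])[CH:3]=[O:5]`, and on what does that number depend?

The group on O5 is an acetyl group whose carbonyl carbon is C8. O5 sits on C3, which bears one hydrogen and is double-bonded to C4. C4 carries the nitro group and C9. C9 bears a methyl group and is double-bonded to O2.

As drawn, O2-C8 forms and O5-C8 breaks. C3-O5 and C9-C4 each rise to a double bond, while O2-C9 and C4-C3 each drop to a single bond.

The step drawn here, read from left to right, is a 1,5-shift of an acyl group between the two oxygens of an enol ester of a 1,3-dicarbonyl compound.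

The forecaster pictured a cyclic migration with C8 tetrahedral on the way. It expected negative charge to gather along the chain from O5 to O2. It expected the nitro group to spread that charge and help the step. It also expected the tetrahedral C8 to cost energy, and that this cost should keep the step from being easy. For the overall energy, the forecaster reasoned that trading a ketone for an aldehyde would cost more than the extra substitution on the alkene should recover. It expected the acetoxy, methyl, nitro and formyl groups to be pressed together around C4 and C9, so the step should end above its start.

Barriers are counted from the reactant at its lowest located minimum; unless something else is named they are given in electronic energy, in the gas phase, at ωB97M-V/def2-TZVP//B3LYP-D3(BJ)/def2-SVP.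

The calculation finds a 13.3 kcal/mol barrier in electronic energy above the reactant at its lowest located minimum at ωB97M-V/def2-TZVP//B3LYP-D3(BJ)/def2-SVP in the gas phase.

The blind forecast of 28.0 kcal/mol for the barrier in electronic energy above the reactant at its lowest located minimum at ωB97M-V/def2-TZVP//B3LYP-D3(BJ)/def2-SVP in the gas phase was 14.7 kcal/mol too high.

The minimum that the path itself reaches on the reactant side is a second starting point. Counted from it, the step has a 10.7 kcal/mol barrier in electronic energy above the minimum at the reactant end of the path at ωB97M-V/def2-TZVP//B3LYP-D3(BJ)/def2-SVP in the gas phase.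

The next question is the level of theory, with the geometries kept. The barrier in electronic energy above the reactant at its lowest located minimum in the gas phase, always with the saddle point and the minima on both sides as optimised at B3LYP-D3(BJ)/def2-SVP, comes to 10.0 kcal/mol at B3LYP-D3(BJ)/def2-SVP, 10.9 kcal/mol at B3LYP-D3(BJ)/def2-TZVP, 13.4 kcal/mol at ωB97X-D/def2-SVP, 14.5 kcal/mol at ωB97X-D/def2-TZVP and 13.3 kcal/mol at ωB97M-V/def2-TZVP.

For the basis set, set against B3LYP-D3(BJ)/def2-SVP, B3LYP-D3(BJ)/def2-TZVP//B3LYP-D3(BJ)/def2-SVP moves the barrier, counted from the reactant at its lowest located minimum, by 0.9 kcal/mol, which counts as about the same, both in electronic energy in the gas phase. For the functional, set against B3LYP-D3(BJ)/def2-SVP, ωB97X-D/def2-SVP//B3LYP-D3(BJ)/def2-SVP raises the barrier, counted from the reactant at its lowest located minimum, by 3.4 kcal/mol, both in electronic energy in the gas phase. For both changes at once, set against B3LYP-D3(BJ)/def2-SVP, ωB97X-D/def2-TZVP//B3LYP-D3(BJ)/def2-SVP raises the barrier, counted from the reactant at its lowest located minimum, by 4.5 kcal/mol, both in electronic energy in the gas phase.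

Where the step leads comes last. The calculation also yields a reaction energy in electronic energy between the minima at the two ends of the path at B3LYP-D3(BJ)/def2-SVP in the gas phase that comes to -0.8 kcal/mol. The path ends with a reaction energy in electronic energy between the minima at the two ends of the path at ωB97M-V/def2-TZVP//B3LYP-D3(BJ)/def2-SVP in the gas phase that comes to -0.4 kcal/mol. The separate molecules show a reaction energy in electronic energy between the separate, relaxed molecules of the two sides at ωB97M-V/def2-TZVP//B3LYP-D3(BJ)/def2-SVP in the gas phase that comes to 2.2 kcal/mol.

The blind forecast of 2.0 kcal/mol for the reaction energy in electronic energy between the separate, relaxed molecules of the two sides at ωB97M-V/def2-TZVP//B3LYP-D3(BJ)/def2-SVP in the gas phase was 0.2 kcal/mol too low, which counts as a hit.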